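`N#Cc1cccc([C@:3]23O[C@H:1]([CH:6]=[CH:5]2)[C:2](C(F)(F)F)=[C:9]3C(F)(F)F)c1`

Which bonds have to be made and broken among C1, C2, C3, C5, C6 and C9 in this reaction: `N#Cc1cccc([C@:3]23O[C@H:1]([CH:6]=[CH:5]2)[C:2](C(F)(F)F)=[C:9]3C(F)(F)F)c1>>N#Cc1cccc(-[c:3]2o[cH:1][c:2](C(F)(F)F)[c:9]2C(F)(F)F)c1.[CH:5]#[CH:6]`?

The step drawn here, read from left to right, is a retro-Diels-Alder loss of an alkyne from a 7-oxanorbornadiene to a furan.

What is lost? Two single bonds break, C3-C5 and C1-C6. Comparing the labels on the two sides, no pair of atoms that stood apart on the left is joined on the right.

What does the molecule on the left look like? It is a bicycle with two bridgehead carbons, C1 and C3. An oxygen atom spans them, and so do two carbon bridges of two atoms each, C5-C6 and C2-C9, each drawn with a double bond.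

What stands on the right? There are two molecules. One is acetylene, made of C5 and C6, and the bond between them, double on the left, is triple here. The other is a furan, a five-membered ring with one oxygen atom.

How do the bonds of that ring read against the left side? In a Kekulé drawing of the furan, C3-C9 rises to a double bond and C2-C1 rises to a double bond, while C9-C2 drops to a single bond.

What sits at the reacting atoms? C3 carries a phenyl ring with a cyano group meta to the point of attachment, and C1 carries a hydrogen atom. C2 and C9 each carry a trifluoromethyl group, and C5 and C6 each carry a hydrogen atom.

Everything here is at B3LYP-D3(BJ)/def2-SVP in the gas phase, the geometries and harmonic frequencies too; in this class one molecule becomes two; each reaction energy is the difference between the separate, relaxed molecules of the two sides: what the product side has, less what the reactant side has. This step has an electronic reaction energy of 12.5 kcal/mol; with zero-point energy it stands at 8.8 kcal/mol: a correction of -3.7 kcal/mol. The correction is a change in zero-point energy, the energy that every vibration keeps even at absolute zero: one molecule ends as two, so some vibrations have turned into free motion, and the product side holds less zero-point energy. Over all 8,144 computed steps in which one molecule becomes two, whatever their class, none larger than 24 non-hydrogen atoms, the correction has a median of -3.8 kcal/mol, and four in five lie between -5.0 kcal/mol and -2.4 kcal/mol; a step of an unknown class can go by this: take 3.8 kcal/mol off its electronic reaction energy, give or take 1.4 kcal/mol. The 242 steps counted for this class have their median correction at -3.8 kcal/mol, and four in five of the corrections lie between -4.4 kcal/mol and -3.0 kcal/mol; the step told here stands inside that range. The reaction energy with zero-point energy of a further step of this class is estimated by its electronic reaction energy less 3.8 kcal/mol, the margin being 0.8 kcal/mol (how far that range reaches from its median); what the margin covers is the correction's spread, not the error of a reaction energy. For this step the count of molecules alone leads to 8.7 kcal/mol, the calculation to 8.8 kcal/mol: a gap of 0.1 kcal/mol, inside the count's margin of 1.4 kcal/mol. The class's rule on this step: 12.5 kcal/mol less 3.8 kcal/mol gives 8.7 kcal/mol, 0.1 kcal/mol from the computed 8.8 kcal/mol, inside the class's margin of 0.8 kcal/mol; of the two rules neither lands nearer.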